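A: Take the step as drawn, `CCN(C)C[CH2:6][CH2:1][OH:9]>>[H]/[O+:9]=[C-:1]\[H].CCN(C)C[CH3:6]`. The forecaster thought of a carbene insertion run backwards.

B: What must change in the drawing?

A: As drawn, C1-H1 and C1-C6 break and C6-H1 forms, so C1 leaves with O9 and the rest of the chain ends as a second ethyl group on the amine.

B: What would make such a fragmentation conceivable at all?

A: The forecaster argued that the oxygen lone pair would stabilise the carbene centre on C1.

B: And what would the step cost?

A: The forecaster reasoned that the new bond to H1 and the carbon-oxygen interaction would only partly repay the lost C1-C6 and C1-H1. It concluded that the step should be strongly uphill and that the barrier should stand only modestly above the reaction energy. The hydroxyl stabilisation should moderate that height.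

B: What would the saddle point look like?

A: The forecaster expected C1-C6 to be largely broken there. H1 should bridge the two carbons, with C6-H1 still somewhat long. The forecaster concluded that the geometry would resemble the product and that the transition state would be late.

B: Now the energies. Where do they stand?

A: What follows is electronic energy at B3LYP-D3(BJ)/def2-SVP in the gas phase wherever nothing else is named, with each barrier counted from the minimum at the reactant end of the path. For the overall step the calculation has a reaction energy in electronic energy between the minima at the two ends of the path at B3LYP-D3(BJ)/def2-SVP in the gas phase that comes to 61.4 kcal/mol.

B: And the barrier?

A: The calculation opens that question with an 87.6 kcal/mol barrier in electronic energy above the minimum at the reactant end of the path at M06-2X/def2-TZVP//B3LYP-D3(BJ)/def2-SVP in the gas phase. Beside it stands an 86.6 kcal/mol barrier in electronic energy above the minimum at the reactant end of the path at ωB97M-V/def2-TZVP//B3LYP-D3(BJ)/def2-SVP in the gas phase. Then comes an 81.9 kcal/mol barrier in electronic energy above the minimum at the reactant end of the path at B3LYP-D3(BJ)/def2-SVP in the gas phase. On the height, the blind forecast of 82.0 kcal/mol for the barrier in electronic energy above the minimum at the reactant end of the path at B3LYP-D3(BJ)/def2-SVP in the gas phase was 0.1 kcal/mol too high, which counts as a hit.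

B: Take the carbon skeleton next. How long is the bond that breaks?

A: The optimised structure has C1-C6 measuring 1.54 Å at the reactant end of the path. The saddle point carries C1-C6 measuring 2.28 Å at the transition state. The forecast of 2.10 Å for C1-C6 was 0.18 Å too short.

B: And the hydrogen in transit between the two carbons?

A: Its new bond ends as C6-H1 measuring 1.10 Å at the product end of the path. The saddle point carries C6-H1 measuring 1.38 Å at the transition state. On this distance, the forecast of 1.35 Å for C6-H1 was 0.03 Å too short, which counts as a hit. The bond it leaves begins as C1-H1 measuring 1.10 Å at the reactant end of the path, and the saddle point has C1-H1 measuring 1.25 Å at the transition state.

B: What do the three atoms in the moving part carry in charge?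

A: Bond orders are Wiberg bond orders in the IAO basis and charges are IAO charges. At the reactant end of the path the atoms carry a charge of -0.02 e on C1 at the reactant end of the path, a charge of 0.13 e on H1 and a charge of -0.26 e on C6. At the transition state they carry a charge of -0.15 e on C1 at the transition state, a charge of 0.18 e on H1 and a charge of -0.34 e on C6.

B: How far have the bonds come by then?

A: The transition state shows C6-H1 with a bond order of 0.37, C1-H1 with a bond order of 0.57 and C1-C6 with a bond order of 0.51. Beside them stands C1-O9 with a bond order of 1.26. C6-H1 stands at 39% of its change in bond order, and C1-H1 stands at 40% of its change in bond order. C1-C6 stands at 49% of its change in bond order.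

B: And the path as a whole?

A: Along the path the bonds change in one stage. The three forming and breaking bonds have made 43% of their change in bond order on average at the transition state. As for the look of the transition state, the blind forecast that the transition state would be late does not hold: the transition state is central.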